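One group separates the two reactions. Both start from the same azide, `COC(=O)N=[N+]=[N-]`. The alkyne partner is `[CH:7]#[C:8]COC(F)(F)F` in the trifluoromethoxy member and `[CH:7]#[C:8]CCOC` in the methoxymethyl member. In each alkyne a methylene is bound to C8 of the triple bond, and this methylene carries the varied group. That group is separated from C8 by the methylene and touches neither reacting carbon.

The trifluoromethoxy member is drawn as `COC(=O)[N:2]=[N+:5]=[N-:9].FC(F)(F)OC[C:8]#[CH:7]>>COC(=O)[n:2]1[n:5][n:9][c:8](COC(F)(F)F)[cH:7]1`, and the methoxymethyl member as `COC(=O)[N:2]=[N+:5]=[N-:9].COCC[C:8]#[CH:7]>>COCC[c:8]1[n:9][n:5][n:2](C(=O)OC)[cH:7]1`. In both, two bonds form, N2-C7 and N9-C8, and a ring closes.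

What does a change at this distance do? How high is the barrier in each member? Does the group touch the new bond at C8 in a different way from the one at C7? What charge sits on the two alkyne carbons, and where does the step end?

The barrier comes first. What follows is electronic energy at ωB97M-V/def2-TZVP on geometries from B3LYP-D3(BJ)/def2-SVP in the gas phase, with each barrier counted from the separated molecules, wherever nothing else is named. The calculation finds that going from the methoxymethyl member to the trifluoromethoxy member lowers the barrier in electronic energy above the separated molecules at ωB97M-V/def2-TZVP//B3LYP-D3(BJ)/def2-SVP in the gas phase by 4.7 kcal/mol, from 23.7 kcal/mol to 19.0 kcal/mol.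

What do the two transition states look like? Charges are IAO charges and bond orders are Wiberg bond orders in the IAO basis, at B3LYP-D3(BJ)/def2-SVP. As for the position on the path, the transition state is early in both members.

The varied group hangs on the methylene at C8, and N9-C8 is the new bond that ends at this carbon. How far has it come beside N2-C7? In the optimised structures, at the transition state of the trifluoromethoxy member, N2-C7 and N9-C8 are about equally far along, and at the transition state of the methoxymethyl member, N9-C8 and N2-C7 are about equally far along. Between the members, the two members are about the same in the share of its change in bond order that N2-C7 has made, the share of its change in bond order that N9-C8 has made, the charge on N2 and the charge on N9, all at the transition state.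

That leaves the two alkyne carbons. The optimised structures carry -0.06 e on C8 at the transition state of the trifluoromethoxy member and -0.04 e on C8 at the transition state of the methoxymethyl member. Turning to the terminal carbon, the charge on C7 at the transition state of the methoxymethyl member, -0.18 e, is more negative than that at the transition state of the trifluoromethoxy member, -0.14 e.

Where does the step end, once the ring has closed? The reaction energy in electronic energy between the separate, relaxed molecules of the two sides at ωB97M-V/def2-TZVP//B3LYP-D3(BJ)/def2-SVP in the gas phase for the methoxymethyl member, -68.1 kcal/mol, and that for the trifluoromethoxy member, -69.1 kcal/mol, are about the same.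

How far does the difference in barrier hang on the level of theory? The barrier in electronic energy above the separated molecules at B3LYP-D3(BJ)/def2-SVP in the gas phase for the methoxymethyl member, 16.6 kcal/mol, is higher than that for the trifluoromethoxy member, 12.2 kcal/mol.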